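`F[C:3]F.CCOC(=O)[C:4]#[C:2]C(F)(F)F`

Start with the bonds C3-C4 and C3-C2, and look for them in this reaction: `F[C:3]F.CCOC(=O)[C:4]#[C:2]C(F)(F)F>>CCOC(=O)[C:4]1=[C:2](C(F)(F)F)[C:3]1(F)F`. The step drawn here, read from left to right, is an addition of a singlet carbene to an alkyne (a cyclopropene forms).

What do you have on the left? Two molecules. One is the carbene `F[C:3]F`, whose C3 carries two fluorine atoms and nothing else. The other is the alkyne `CCOC(=O)[C:4]#[C:2]C(F)(F)F`, and C4-C2 is its triple bond. What sits at each end of that triple bond? C4 bears the ester group, joined through the carbonyl carbon, and the single-bonded oxygen of that group carries an ethyl group. C2 bears the trifluoromethyl group, so its neighbour beyond C4 is a carbon with three fluorine atoms.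

And on the right? You have one molecule, `CCOC(=O)[C:4]1=[C:2](C(F)(F)F)[C:3]1(F)F`. It contains a ring of three carbon atoms. Which bonds are new there? C3-C4 forms and C3-C2 forms, so C3 has four neighbours in the product: two fluorine atoms, C4 and C2. Which bonds are gone? None, as drawn. C4-C2 is drawn as a double bond on this side, and it is one of the three ring bonds.

A reaction energy is the difference between the separate, relaxed molecules of the two sides; the comparison is of electronic energies in the gas phase; the geometries come from B3LYP-D3(BJ)/def2-SVP and stay the same at both levels. From B3LYP/def2-SVP to B3LYP-D3(BJ)/def2-SVP this step's reaction energy goes from -53.0 kcal/mol to -56.4 kcal/mol; that is a shift of -3.4 kcal/mol. Over 239 counted steps of this class, the shift has a median of -4.7 kcal/mol, eight of ten from -7.8 kcal/mol to -3.3 kcal/mol; this step, one of those counted, lies inside that span. For a further step of this class, take 4.7 kcal/mol off its reaction energy at B3LYP/def2-SVP to estimate the one at B3LYP-D3(BJ)/def2-SVP, with a margin of 3.1 kcal/mol, that span's farthest reach from its median; such a margin covers the move from one level to the other and says nothing of the error left at the second. Applied to this step, the rule turns -53.0 kcal/mol into -57.7 kcal/mol (less 4.7 kcal/mol), against -56.4 kcal/mol at B3LYP-D3(BJ)/def2-SVP; the difference, 1.3 kcal/mol, is inside the margin.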